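The first thing a forecaster would fix on is the five-membered ring and the weak link it carries between nitrogen and oxygen. Written out, the step is `CC(C)Oc1cc[c:5](-[c:1]2[n:7][o:9][c:6](=O)[o:2]2)cn1>>CC(C)Oc1cc[c:5]([N:7]=[C:1]=[O:2])cn1.O=[C:6]=[O:9]`. As drawn, from left to right, this step is a loss of carbon dioxide from a dioxazolone to an isocyanate (the Lossen type). The ring of the reactant holds five atoms, C1, N7, O9, C6 and O2, with a carbonyl oxygen outside the ring on C6. The pyridine ring is joined to C1 through C5, and it bears an isopropoxy group on the carbon next to the ring nitrogen. On the product side C5 carries N7, which is joined to C1 and O2 in the isocyanate, while C6 and O9 leave as carbon dioxide. Three bonds break as drawn, C5-C1, N7-O9 and C6-O2, and one forms, C5-N7.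

The forecaster reasoned that N7-O9 would be the weakest link of the ring. It expected that bond to be clearly stretched at the transition state, beyond a normal single-bond length. The forecaster expected C6-O2 to be stretched but still unbroken there. The forecaster argued that the carbonate-like carbon C6 would release carbon dioxide only once N7 had begun to accept the migrating group. The forecaster reasoned that the isopropoxy group would donate electron density into the pyridine ring and would ease the electron-deficient migration of C5 toward N7. That donation should bring the barrier down relative to an unsubstituted aryl group. It judged the pyridine ring to be a somewhat poorer migrating group than a plain benzene ring. The forecaster thought the reaction would be strongly exothermic, and that this would push the transition state toward the reactant side. The forecaster reasoned that uneven bond breaking would keep the geometry intermediate, and it concluded that the transition state would be central.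

The calculation can be taken up with the climb. Unless something else is named, an energy here is an electronic energy at ωB97M-V/def2-TZVP on geometries from B3LYP-D3(BJ)/def2-SVP in the gas phase, and a barrier is counted from the reactant at its lowest located minimum. The effect of continuum surroundings comes ahead of the main figure. Going from the gas phase to the SMD (solvation model based on density) continuum model of acetonitrile at B3LYP-D3(BJ)/def2-SVP, in electronic energy, moves the barrier, counted from the reactant at its lowest located minimum, by 1.0 kcal/mol, which counts as about the same. Going from the gas phase to the SMD (solvation model based on density) continuum model of toluene at B3LYP-D3(BJ)/def2-SVP, in electronic energy, moves the barrier, counted from the reactant at its lowest located minimum, by 0.4 kcal/mol, which counts as about the same. Next comes the comparison across methods. With the saddle point and the minima on both sides kept as optimised at B3LYP-D3(BJ)/def2-SVP, the barrier in electronic energy above the reactant at its lowest located minimum in the gas phase comes to 41.2 kcal/mol at B3LYP-D3(BJ)/def2-SVP, 36.8 kcal/mol at B3LYP-D3(BJ)/def2-TZVP, 51.9 kcal/mol at M06-2X/6-31G(d), 48.5 kcal/mol at PBE0-D3(BJ)/def2-SVP and 44.3 kcal/mol at ωB97M-V/def2-TZVP. The blind forecast of 30.0 kcal/mol for the barrier in electronic energy above the reactant at its lowest located minimum at ωB97M-V/def2-TZVP//B3LYP-D3(BJ)/def2-SVP in the gas phase lies 14.3 kcal/mol under the calculated value.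

Geometry is the next question, beginning with the nitrogen-oxygen bond of the ring. The reactant has N7-O9 measuring 1.41 Å at the reactant end of the path, and the optimised saddle point has N7-O9 measuring 1.95 Å at the transition state. The forecast of 1.95 Å for N7-O9 is exactly the calculated value and counts as a hit. The carbon-oxygen bond that opens the ring is the companion case. Its starting structure shows C6-O2 measuring 1.38 Å at the reactant end of the path, and the saddle point shows C6-O2 measuring 2.06 Å at the transition state. The forecast of 1.70 Å for C6-O2 is 0.36 Å shorter than the calculated value. The migrating carbon has two distances to follow. The bond it leaves appears as C5-C1 measuring 1.45 Å at the reactant end of the path, then as C5-C1 measuring 1.51 Å at the transition state. The new bond appears as C5-N7 measuring 2.13 Å, then as C5-N7 measuring 1.39 Å at the product end of the path.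

Distances give way to electronic measures. By bond order is meant the Wiberg bond order in the IAO basis, by charge the IAO charge, at B3LYP-D3(BJ)/def2-SVP. The bond order of C6-O2 at the transition state, 0.24, is smaller than that of N7-O9, 0.34. The bond order of C5-C1 at the transition state, 0.87, is larger than that of N7-O9, 0.34. The incoming bond stands at a C5-N7 bond order of 0.19 at the transition state. The carbon dioxide and isocyanate units carry an O9-C6 bond order of 1.66 and a C1-O2 bond order of 1.47. On the two ring oxygens the calculation places O2 with a charge of -0.30 e at the reactant end of the path and O9 with a charge of -0.21 e. The saddle point has O2 with a charge of -0.46 e at the transition state and O9 with a charge of -0.32 e.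

The motion across the saddle point comes into view through a single imaginary frequency of 429i cm-1. N7-O9 makes up 42% of the stretching of the four forming and breaking bonds in the imaginary mode, and C6-O2 makes up 37% of the stretching of the four forming and breaking bonds in the imaginary mode. C5-N7 makes up 20% of the stretching of the four forming and breaking bonds in the imaginary mode, and C5-C1 makes up 0% of the stretching of the four forming and breaking bonds in the imaginary mode. The course of the bond changes can now be followed. The path runs in one stage. Along the path N7-O9 changes before C5-C1, and along the path C6-O2 changes before C5-N7. N7-O9 has made 66% of its change in bond order at the transition state, and C6-O2 has made 76% of its change in bond order. C5-N7 has made 16% of its change in bond order, and C5-C1 has made 19% of its change in bond order. The forecaster's guess that the release of carbon dioxide would wait on the migration does not hold: C6-O2 runs well ahead of C5-N7. At the transition state, C5-C1 and C5-N7 are about equally far along. Across all four bonds the structure has a synchronicity of 0.60 at the transition state. On average the four forming and breaking bonds stand at 44% of their change in bond order at the transition state. The blind forecast that the transition state would be central holds: the saddle point is central.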